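Student: In `C[SiH:7](C)[O:1]/[CH:3]=[CH:5]\[CH:2]=[N:8]\c1ccccc1F>>C[SiH:7](C)[N:8](c1ccccc1F)/[CH:2]=[CH:5]\[CH:3]=[O:1]`, which bonds have to be made and broken, and what is each molecule?

Tutor: The bond to make is N8-Si7, and the bond to break is O1-Si7. The step drawn here, read from left to right, is a 1,5-shift of a silyl group from oxygen to nitrogen. The left-hand molecule is an open chain running O1, C3, C5, C2, N8. O1 is the oxygen of a silyl enol ether: it has single bonds to Si7 and C3, and C3 is double-bonded to C5. C5 is singly bonded to C2, and C2 carries a double bond to N8, an imine end. C3, C5 and C2 each bear one hydrogen. Si7 carries two methyl groups and one hydrogen. N8 bears a phenyl ring with a fluorine on the ring carbon next to the one bound to N8. The right-hand molecule is an aldehyde at the O1 end and a silylated enamine at the N8 end. C3-O1 rises to a double bond, and C5-C3 drops to a single bond. C2-C5 rises to a double bond, and N8-C2 drops to a single bond. O1 has C3 as its one partner on this side, and N8 has three single bonds, to Si7, C2 and the phenyl ring. The energies are electronic, in the gas phase; the geometries come from B3LYP-D3(BJ)/def2-SVP and stay the same at both levels; by reaction energy is meant the difference between the reactant and the product, each at its lowest located minimum. At M06-2X/def2-TZVP this step's reaction energy is 5.0 kcal/mol; at ωB97M-V/def2-TZVP it is 2.6 kcal/mol: a shift of -2.4 kcal/mol. In this class, with 66 steps counted, the shift has its median at -1.4 kcal/mol; -2.1 kcal/mol to -0.7 kcal/mol holds eight of ten; this step is among those counted and lies under that span. For a further step of this class, take 1.4 kcal/mol off its reaction energy at M06-2X/def2-TZVP to estimate the one at ωB97M-V/def2-TZVP, give or take 0.7 kcal/mol, that span's farthest reach from its median; that margin is on the change of level alone. For this step the rule yields 5.0 kcal/mol less 1.4 kcal/mol, that is 3.6 kcal/mol; the value computed at ωB97M-V/def2-TZVP is 2.6 kcal/mol; the difference, 1.0 kcal/mol, is outside the margin.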